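`CC([CH3:7])[C@@H:5]1[C@H](C)[O:9]1`

An isopropyl group sits on C5 of an epoxide ring, and the ring's other carbon carries a methyl group and a hydrogen: `CC([CH3:7])[C@@H:5]1[C@H](C)[O:9]1>>C[C@H]([OH:9])[C@H:5]1[C@H](C)[CH2:7]1`. A class here gathers steps in which the same bonds change; in this step a carbon-carbon bond forms, a hydrogen-oxygen bond forms, a carbon-hydrogen bond breaks and a carbon-oxygen bond breaks; its fellow members are steps that start from one molecule, from two public data sets, recomputed here. The sorting looks at the changing bonds and at which of them share an atom, at nothing beyond in the molecule; the members hold up to 10 non-hydrogen atoms. The reactant, `CC([CH3:7])[C@H:5]1[O:9][C@H]1C`, is a single molecule with one three-membered ring made of C5, O9 and the methyl-bearing carbon. C5 carries one hydrogen besides the isopropyl group. C7 is one of the two methyl carbons of that isopropyl group, two bonds away from C5 through the methine carbon, and H7 is one of the three hydrogens on C7. O9 has its two ring bonds and no hydrogen. Four bonds change in this one step: C5-O9 breaks and opens the epoxide ring, C7-H7 breaks, C7-C5 forms and O9-H7 forms. At the saddle point C5, C7, H7 and O9 form a ring of four atoms. The product, `C[C@H]([OH:9])[C@@H:5]1[CH2:7][C@H]1C`, is a cyclopropane: C5, C7 and the former methine carbon make up the new ring, C7 is a ring methylene, and O9 bears the former H7 as a hydroxyl group on the methyl-bearing carbon, now a side chain on C5. Geometries from B3LYP-D3(BJ)/def2-SVP; on them electronic energies in the gas phase, barriers from the minimum at the reactant end of the path. Between B3LYP-D3(BJ)/def2-SVP and ωB97M-V/def2-TZVP this step's barrier moves by +0.9 kcal/mol: from 69.6 kcal/mol to 70.5 kcal/mol. For that change the class's median is +2.1 kcal/mol over 37 steps computed alike; eight of ten lie between +0.9 kcal/mol and +3.9 kcal/mol; this step lies at the lower edge of that span. What carries over to a next step computed alike is the barrier at B3LYP-D3(BJ)/def2-SVP plus the class's median, with an allowance of 1.8 kcal/mol, as an estimate of the barrier at ωB97M-V/def2-TZVP: the sum lay that near in eight of ten or more of the steps counted. With nothing added this step's barriers at B3LYP-D3(BJ)/def2-SVP and at ωB97M-V/def2-TZVP lie 0.9 kcal/mol apart; with the median added the sum reads 71.7 kcal/mol and misses by 1.2 kcal/mol: within the allowance; here the barrier at B3LYP-D3(BJ)/def2-SVP taken as it is lies nearer than the sum. This step is itself among the 37 steps counted.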